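`C[C:5](=O)[CH:6](C)[N:2]=[O:1]`

C6 is the carbon to watch: it carries a methyl group, one hydrogen, an acetyl group through C5 and a nitroso group through N2, and the reaction as drawn is `C[C:5](=O)[CH:6](C)[N:2]=[O:1]>>C[C:5](=O)/[N+:2]([O-:1])=[CH:6]/C`. Sorted by what happens to the bonds, this step stands with steps that start from one molecule, from a public data set, recomputed alike, in which likewise a carbon-nitrogen bond forms, a carbon-carbon bond breaks, a carbon-nitrogen single bond becomes a double bond and a nitrogen-oxygen double bond becomes a single bond. Of a structure only the changing bonds, and which of them have an atom in common, decide on membership; 9 non-hydrogen atoms is the largest member's size.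

C5 is the carbonyl carbon of the ketone, with its own methyl group and its oxygen, and C6 is the carbon next to it. In the reactant N2 has two neighbours, O1 and C6. The acetyl group leaves C6 and lands on N2: C6-C5 breaks and C5-N2 forms, and the two sides of the reaction are isomers. In the same step N2-O1 drops to a single bond and C6-N2 rises to a double bond. At the saddle point C5, C6 and N2 form a ring of three atoms, and O1 lies outside it. The product is a nitrone with an acetyl group on its nitrogen. N2 now has three neighbours and a formal positive charge, O1 bears a formal negative charge, and C6 bears its methyl group and its hydrogen on the new double bond.

Geometries from B3LYP-D3(BJ)/def2-SVP; on them electronic energies in the gas phase, barriers from the minimum at the reactant end of the path. +3.3 kcal/mol: by so much this step's barrier moves from B3LYP-D3(BJ)/def2-SVP, 30.3 kcal/mol, to ωB97M-V/def2-TZVP, 33.6 kcal/mol. That move has a median of +4.0 kcal/mol in its class (33 steps computed alike) and runs from +2.6 kcal/mol to +5.7 kcal/mol in eight of ten: this step lies inside that span. Take the barrier at B3LYP-D3(BJ)/def2-SVP of a next step computed alike and add the median of its class; the barrier at ωB97M-V/def2-TZVP should lie within 1.7 kcal/mol of that: it held in eight of ten or more of these steps. Taken as it is, this step's barrier at B3LYP-D3(BJ)/def2-SVP misses the one at ωB97M-V/def2-TZVP by 3.3 kcal/mol; with the median added it reads 34.3 kcal/mol and misses by 0.7 kcal/mol: within the allowance. This step is itself among the 33 steps counted.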